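Notes on one swap. Start with what is drawn: `F[C:6]([CH:1]=[CH2:9])=[CH2:3].CN(C)C(=O)C[CH:4]=[O:2]>>CN(C)C(=O)C[C@H:4]1[CH2:3][C:6](F)=[CH:1][CH2:9][O:2]1`. The fluorinated diene `F[C:6]([CH:1]=[CH2:9])=[CH2:3]` carries its fluorine on C6, with C3 and C9 as the two chain ends. The aldehyde `CN(C)C(=O)C[CH:4]=[O:2]` has C4 as its carbonyl carbon and O2 as its oxygen, and the other member brings `Fc1cccc(C[CH:4]=[O:2])c1` in its place. C3-C4 and C9-O2 form, closing a ring of six atoms in the product. C3-C6 drops to a single bond, C1-C9 drops to a single bond, C4-O2 drops to a single bond and C6-C1 rises to a double bond.

The swapped group stands on the methylene attached to C4: dimethylcarbamoyl in one member, 3-fluorophenyl in the other. It touches no atom that gains a bond.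

The forecaster reasoned that the aldehyde would be the electron-poor partner. It expected any drain of density from C4 to make that carbon a better acceptor toward C3. It thought the meta fluorine of the 3-fluorophenyl ring would pull only weakly on C4. It reasoned that the amide carbonyl would withdraw density and make C4 more electrophilic. It pictured the polar amide opposing the charge separation at the transition state. The forecaster expected the dimethylcarbamoyl member to have the lower barrier, and it guessed a size for the gap.

The setting, unless another is named: electronic energy, ωB97M-V/def2-TZVP//B3LYP-D3(BJ)/def2-SVP, the gas phase, with a barrier measured from the separated molecules. The members are compared by their exo transition states, and the endo ones are left out. As to the order of the two members, the blind forecast that the dimethylcarbamoyl member would have the lower barrier does not hold: the barrier in electronic energy above the separated molecules at ωB97M-V/def2-TZVP//B3LYP-D3(BJ)/def2-SVP in the gas phase for the 3-fluorophenyl member, 23.2 kcal/mol, is lower than that for the dimethylcarbamoyl member, 25.4 kcal/mol. The blind forecast of 1.5 kcal/mol for the gap by which the dimethylcarbamoyl member would lie below the other, both barriers taken in electronic energy above the separated molecules at ωB97M-V/def2-TZVP//B3LYP-D3(BJ)/def2-SVP in the gas phase, came out 3.7 kcal/mol too large. Side by side, the barrier in electronic energy above the separated molecules at ωB97M-V/def2-TZVP//B3LYP-D3(BJ)/def2-SVP in the gas phase of the 3-fluorophenyl member lies 2.2 kcal/mol below that of the dimethylcarbamoyl member.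

Now the transition states, bond by bond. C4 carries the methylene with the swapped group. The bond to ask about is C3-C4, then C9-O2. Bond orders are Wiberg bond orders in the IAO basis, at B3LYP-D3(BJ)/def2-SVP. At the transition state of the dimethylcarbamoyl member, C3-C4 is further along than C9-O2. Turning to the other member, at the transition state of the 3-fluorophenyl member, C3-C4 is further along than C9-O2. Setting the two against each other, the two members are about the same in the C3-C4 distance, the C9-O2 distance, the share of its change in bond order that C3-C4 has made and the share of its change in bond order that C9-O2 has made, all at the transition state. As for the position along the path, the transition state is central in both members.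

Where does the step end? The reaction energy in electronic energy between the separate, relaxed molecules of the two sides at ωB97M-V/def2-TZVP//B3LYP-D3(BJ)/def2-SVP in the gas phase for the dimethylcarbamoyl member, -28.9 kcal/mol, and that for the 3-fluorophenyl member, -28.6 kcal/mol, are about the same. For comparison, the barrier in electronic energy above the separated molecules at B3LYP-D3(BJ)/def2-SVP in the gas phase for the dimethylcarbamoyl member, 20.1 kcal/mol, is higher than that for the 3-fluorophenyl member, 17.2 kcal/mol.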